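Take the reaction as drawn, `C/[N:7]=[N+:8](\C)[N-:5]C.C[Se][CH:3]=[CH2:6]>>C[Se][C@H:3]1[N:5](C)[N:8](C)[N:7](C)[CH2:6]1`, and read the groups off the reacting atoms: a methyl group sits on each of N5, N7 and N8, a methylselenyl group and one hydrogen sit on C3, and C6 is a methylene end with two hydrogens.

As drawn, from left to right, this step is a 1,3-dipolar cycloaddition of an azimine to an alkene.

What do you have on the left? The azimine is an open chain of three nitrogens, N7, N8 and N5. You see a double bond between N7 and N8, a single bond between N8 and N5, a formal plus charge on the middle atom N8 and a formal minus charge on N5. N7 carries no formal charge, and the molecule as a whole is neutral. The alkene is the second molecule: its double bond joins C3 to C6, the selenium stands directly on C3, and a methyl group stands on the selenium.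

Which bonds must change? Two bonds form, N7-C6 and N5-C3. Each end of the nitrogen chain takes one end of the alkene: N7 bonds to the methylene end C6, and N5 bonds to C3, the carbon that carries the selenium. N7-N8 drops to a single bond. C6-C3 drops to a single bond.

What is new in the product? A saturated five-membered ring of C3, N5, N8, N7 and C6, with no formal charges left on it. C3 now bears the methylselenyl group, one hydrogen and the new bond to N5, and it is drawn with a defined configuration. C6 is now a ring methylene bonded to N7.

The geometries come from B3LYP-D3(BJ)/def2-SVP; the barriers, electronic energies in the gas phase, count from the separated molecules. The transition state computed for this step is the exo one. Between B3LYP/def2-SVP and B3LYP-D3(BJ)/def2-SVP this step's barrier moves by -10.0 kcal/mol: from 29.2 kcal/mol to 19.2 kcal/mol. In its class, 162 steps computed alike, the same change comes to -10.3 kcal/mol in the median and to between -11.6 kcal/mol and -8.5 kcal/mol in eight of ten: this step lies inside that span. Add the class's median to a barrier at B3LYP/def2-SVP: in eight of ten or more of these steps the sum lay within 1.8 kcal/mol of the barrier at B3LYP-D3(BJ)/def2-SVP; on a next step of the class allow for as much. For this step the sum is 18.9 kcal/mol and the barrier at B3LYP-D3(BJ)/def2-SVP 19.2 kcal/mol: 0.3 kcal/mol apart, within the allowance; taken as it is, the barrier at B3LYP/def2-SVP misses that at B3LYP-D3(BJ)/def2-SVP by 10.0 kcal/mol; this step is one of the 162 steps counted.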